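The forecaster thought first of a ring contraction. I start there too, with the structures in front of me.

The reactant is `N[c:3]1[cH:7]o[c:6](=O)[nH:2]1`, a ring of five atoms. The product is `N[C+:3]([C@H:7]1O[C:6]1=O)[NH-:2]`. I read off what must happen. C6-N2 breaks. C7-C6 forms. C6 stays tied to the ring oxygen, and that oxygen stays tied to C7, so a ring of three atoms closes. Outside it, as drawn, C3 carries a positive formal charge and N2 a negative one. The reacting atoms C7, C6, N2 and C3 make a ring of four atoms at the transition state.

Now the forecaster's chain of thought. The forecaster reasoned that the five-membered ring gives up its delocalized stabilization. It mistook the formal charges, which are only a way of drawing the C3-N2 double bond of a neutral amidine, for separated charges, and reasoned that these would be costly with nothing around the molecule to ease them. On that premise, the forecaster judged that the amino group on the supposedly cationic carbon would help only somewhat. It thought that the small lactone ring should be very unstable. From this the forecaster concluded that the product would lie high above the reactant, and that the barrier should lie higher still.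

Next, the look of the saddle point. The forecaster argued that a product so high in energy should shape the transition state in its own image. It expected the breaking bond to be largely gone and the forming bond largely made by then. The forecaster pictured the two carbon atoms drawn close across the oxygen, past the midpoint toward a single bond. It expected the bond to nitrogen to be stretched well beyond its starting length.

That is the forecast. Now I turn to the calculation, geometry first.

I take the breaking bond. The calculation gives a C6-N2 distance of 1.39 Å at the reactant end of the path. At the saddle point it gives C7-C6 at 1.70 Å and C6-N2 at 1.81 Å at the transition state. For the new bond, the end point is a C7-C6 distance of 1.46 Å at the product end of the path.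

How far along are the two bonds? I need a convention here: charges are IAO charges and bond orders are Wiberg bond orders in the IAO basis, at B3LYP-D3(BJ)/def2-SVP. The calculation gives a C7-C6 bond order of 0.52 at the transition state and a C6-N2 bond order of 0.50. In terms of progress, on average the two forming and breaking bonds stand at 56% of their change in bond order. On the sequence, along the path C6-N2 and C7-C6 change together, and the path runs in one stage.

I check the charges on nitrogen. The calculation gives N2 with a charge of -0.33 e at the reactant end of the path, then N2 with a charge of -0.44 e at the transition state.

Now the energies. The convention comes once: energies are given in electronic energy at ωB97M-V/def2-TZVP//B3LYP-D3(BJ)/def2-SVP in the gas phase, unless something else is named, and a barrier is counted from the minimum at the reactant end of the path. For the climb, the calculation gives a barrier of 68.5 kcal/mol in electronic energy above the minimum at the reactant end of the path at ωB97M-V/def2-TZVP//B3LYP-D3(BJ)/def2-SVP in the gas phase. For the whole step it gives a reaction energy of 34.6 kcal/mol in electronic energy between the minima at the two ends of the path at ωB97M-V/def2-TZVP//B3LYP-D3(BJ)/def2-SVP in the gas phase. I also look across the methods: the same saddle point gives a barrier in electronic energy above the minimum at the reactant end of the path in the gas phase of 69.8 kcal/mol at B3LYP-D3(BJ)/def2-SVP, 69.6 kcal/mol at M06-2X/def2-TZVP and 68.5 kcal/mol at ωB97M-V/def2-TZVP.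

I go through the guesses one at a time. On the height: the blind forecast of 78.0 kcal/mol for the barrier in electronic energy above the minimum at the reactant end of the path at ωB97M-V/def2-TZVP//B3LYP-D3(BJ)/def2-SVP in the gas phase came out 9.5 kcal/mol too high. On the forming bond: the blind forecast of 1.75 Å for C7-C6 at the transition state came out 0.05 Å too long, which counts as a hit. On the breaking bond: the forecast of 2.05 Å for C6-N2 came out 0.24 Å too long. On the place of the saddle point along the path: the blind forecast that the transition state would be late does not hold: this is a central transition state.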